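We start with the groups around the reacting atoms in `C[C:6](C)=[CH:5]OC(F)(F)F.C[C:1](=[O:7])[O:8][OH:10]>>C[C:6]1(C)[C@H:5](OC(F)(F)F)[O:10]1.C[C:1]([OH:7])=[O:8]`. C6 carries two methyl groups, C5 carries a hydrogen and the trifluoromethoxy oxygen, and a double bond joins the two carbons. In the other partner, C1 carries a methyl group, the carbonyl oxygen O7 and O8, while O8 is joined to O10, and O10 carries H10. As drawn, from left to right, this step is an epoxidation of an alkene by a peracid (the Prilezhaev reaction). On the board, C6-O10, C5-O10 and H10-O7 form, and O10-H10 and O10-O8 break. As drawn, C6-C5 drops to a single bond, C1-O7 drops to a single bond and O8-C1 rises to a double bond.

The forecaster reasoned that all of this would happen through a single transition state, in one continuous stage. The forecaster argued that O10-O8 would be the weak link and that its stretching would carry the system up to the saddle point. It expected the O10-O8 change to lead and H10-O7 to lag. The forecaster assumed that the methyl groups on C6 and the oxygen on C5 should make the alkene a strongly nucleophilic partner for an electrophilic oxygen, which is probably mistaken, as a trifluoromethoxy group is only a weak π donor and withdraws electrons overall. On that premise, the forecaster judged that such an activated alkene would pass through an early transition state. The forecaster reasoned that these substituents would bring the barrier down.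

Let us settle our terms and walk the path. Energies are given in electronic energy at B3LYP-D3(BJ)/def2-SVP in the gas phase and a barrier is counted from the complex of the two partners, unless something else is named. Charges are IAO charges and bond orders are Wiberg bond orders in the IAO basis.

We keep our eye on O10-O8 and on the contacts that O10 makes to C5 and C6: once 27% of the stretch of the path in which the bonds change lies behind, the electronic energy at B3LYP-D3(BJ)/def2-SVP in the gas phase has come to 16.8 kcal/mol above the complex of the two partners; C6-O10 measures 2.23 Å (bond order 0.17), C5-O10 measures 2.16 Å (0.19), H10-O7 measures 1.63 Å (0.14), O10-H10 measures 1.01 Å (0.72), O10-O8 measures 1.73 Å (0.66).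

Where does the transition state lie? 39% of the stretch of the path in which the bonds change lies before the transition state. The blind forecast that the transition state would be early holds: early or late is judged here by the bond orders: on average the several forming and breaking bonds have come 28% of their way at the transition state (early under 40%, late over 60%), which makes it early; the place on the way, in per cent of the stretch, is a second measure.

At that saddle point we compare the bonds around O10. At the transition state, H10-O7 is less advanced than O10-O8, and C5-O10 and C6-O10 are about equally far along at the transition state.

How high is the saddle point? The calculation gives a barrier of 27.8 kcal/mol at ωB97M-V/def2-TZVP//B3LYP-D3(BJ)/def2-SVP in the gas phase, in electronic energy, above the complex of the two partners. Beside it stands a barrier of 18.2 kcal/mol at B3LYP-D3(BJ)/def2-SVP in the gas phase, in electronic energy, above the complex of the two partners. The blind forecast of 12.0 kcal/mol for the barrier in electronic energy above the complex of the two partners at B3LYP-D3(BJ)/def2-SVP in the gas phase came out 6.2 kcal/mol too low.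

Do O10-O8 and H10-O7 change together or one after the other? The blind forecast that O10-O8 would change before H10-O7 along the path holds: along the path O10-O8 changes before H10-O7. We can put a place on each of the two: O10-O8 reaches half of its change at 40% of the stretch of the path in which the bonds change, and H10-O7 reaches half of its change at 75% of that stretch. For H10 and its two neighbours, along the path H10-O7 and O10-H10 change together.

Now the shape of the whole path: the blind forecast that the path would run in one stage holds: the path runs in one stage.

We turn to H10, between O10 and O7: once 98% of the stretch of the path in which the bonds change lies behind, the electronic energy at B3LYP-D3(BJ)/def2-SVP in the gas phase has come to 34.1 kcal/mol below the complex of the two partners; C6-O10 measures 1.63 Å (bond order 0.79), C5-O10 measures 1.50 Å (0.89), H10-O7 measures 1.00 Å (0.71), O10-H10 measures 1.62 Å (0.15), O10-O8 measures 2.34 Å (0.02).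

The path goes on beyond the point at 98% of that stretch: the energy there is still 23.7 kcal/mol above the minimum at the product end of the path. The whole step comes to a reaction energy of -57.8 kcal/mol at B3LYP-D3(BJ)/def2-SVP in the gas phase, in electronic energy, between the minima at the two ends of the path.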